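The bonds to be made in `FC(F)[C:8]#[N+:7][S-:6].CC[C:9](C1CC1)=[O:4]>>CC[C@:9]1(C2CC2)[S:6][N:7]=[C:8](C(F)F)[O:4]1` are C8-O4 and S6-C9; no bond is broken outright. The step drawn here, read from left to right, is a 1,3-dipolar cycloaddition of a nitrile sulfide to a carbonyl group. The nitrile sulfide `FC(F)[C:8]#[N+:7][S-:6]` supplies a chain of three reacting atoms, C8, N7 and S6. C8 carries the difluoromethyl group, whose carbon bears two fluorine atoms and one hydrogen, and it is joined to N7 by a triple bond. N7 carries the formal positive charge. S6, the terminal atom of the chain, carries the formal negative charge and is bonded to N7 alone, and the molecule as a whole is neutral. The ketone `CC[C:9](=[O:4])C1CC1` supplies the carbonyl group, with its double bond O4-C9. O4 is bonded to C9 alone. C9 carries an ethyl group and a cyclopropyl group, and no hydrogen stands on it. Neither of these two groups has a bond that changes in the step: the three-membered ring and the ethyl chain are drawn alike on both sides.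

The two new bonds join the ends of the chain to the carbonyl group: O4 bonds to the carbon end, C8, and C9 bonds to the sulfur end, S6. C8-N7 is drawn as a triple bond on the left and as a double bond on the right, and O4-C9 drops to a single bond. The sulfur-nitrogen bond is drawn single on both sides. New in the product `CC[C@@:9]1(C2CC2)[O:4][C:8](C(F)F)=[N:7][S:6]1` is a five-membered ring of C9, S6, N7, C8 and O4, drawn with no formal charges. C8 now bears O4 beside its difluoromethyl group, and C9 is a stereocentre bearing O4, S6, the ethyl group and the cyclopropyl group, drawn in one configuration. Electronic energies in the gas phase, barriers from the separated molecules; both levels on geometries from B3LYP-D3(BJ)/def2-SVP. Between M06-2X/def2-TZVP and ωB97M-V/def2-TZVP this step's barrier moves by -2.3 kcal/mol: from 8.7 kcal/mol to 6.4 kcal/mol. Over 42 steps of the class, computed alike, that change has a median of -1.9 kcal/mol; its middle eight tenths run from -2.5 kcal/mol to -1.4 kcal/mol: this step lies inside that span. The barrier at M06-2X/def2-TZVP with the class's median added came within 0.6 kcal/mol of the barrier at ωB97M-V/def2-TZVP in eight of ten or more of these steps: allow for as much on a next step of the class. For this step too the sum came within the allowance: 6.8 kcal/mol, 0.4 kcal/mol from its barrier at ωB97M-V/def2-TZVP; with nothing added the two barriers lie 2.3 kcal/mol apart; this step is one of the 42 steps counted.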